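Question: for the addition of `N#C[C:4]#[N+:9][O-:1]` to `C/[CH:7]=[CH:5]\C#N`, follow the changing bonds along the computed path and state where the transition state lies, how high the barrier is, and in which order the two new bonds close.

The reacting atoms form a ring of five: O1, N9, C4, C7 and C5. With labels the reaction is written `N#C[C:4]#[N+:9][O-:1].C/[CH:7]=[CH:5]\C#N>>C[C@@H:7]1[C:4](C#N)=[N:9][O:1][C@@H:5]1C#N`. In the three-atom partner `N#C[C:4]#[N+:9][O-:1]`, C4 carries a cyano group and is drawn with a triple bond to N9, which bears a formal positive charge; O1 hangs on N9 and bears the formal negative charge. In the alkene `C/[CH:7]=[CH:5]\C#N`, C7 carries the methyl group and C5 carries a cyano group, and the two are joined by a double bond. The product `C[C@@H:7]1[C:4](C#N)=[N:9][O:1][C@@H:5]1C#N` is a five-membered heterocycle.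

The bookkeeping is read off the drawings. C4-C7 forms and O1-C5 forms, which closes the ring. C4-N9 drops to a double bond. C7-C5 drops to a single bond. Both formal charges are gone in the product.

Three things are open. Where on the path does the transition state lie? How high is it? Do the two new bonds close side by side, or one after the other?

Two conventions are needed for the walk along the path. For the bonds, by bond order is meant the Wiberg bond order in the IAO basis, by charge the IAO charge. For the energies, energies are given in electronic energy at B3LYP-D3(BJ)/def2-SVP in the gas phase, unless something else is named, and a barrier is counted from the complex of the two partners.

Start at the reactant end and look at the two gaps that have to close, from C4 to C7 and from O1 to C5. In the calculation, 3% into the stretch of the path in which the bonds change, the electronic energy at B3LYP-D3(BJ)/def2-SVP in the gas phase stands at 11.8 kcal/mol above the complex of the two partners; C4-C7 is 2.51 Å long (bond order 0.07), O1-C5 is 2.62 Å long (0.04).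

The next thing to locate is the top of the profile. Computed along this coordinate, the transition state comes at 30% of the stretch of the path in which the bonds change. Its height comes out as a barrier of 17.7 kcal/mol in electronic energy above the complex of the two partners at B3LYP-D3(BJ)/def2-SVP in the gas phase. A second functional on the same geometries returns a barrier of 20.4 kcal/mol in electronic energy above the complex of the two partners at ωB97M-V/def2-TZVP//B3LYP-D3(BJ)/def2-SVP in the gas phase.

Beyond the top, look again at the same two contacts and set the carbon-carbon one beside the oxygen-carbon one. The optimised path shows that 48% into the stretch of the path in which the bonds change, the electronic energy at B3LYP-D3(BJ)/def2-SVP in the gas phase stands at 12.9 kcal/mol above the complex of the two partners; C4-C7 is 1.90 Å long (bond order 0.61), O1-C5 is 2.25 Å long (0.37).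

How does each new bond stand against its own full change? For the carbon-carbon bond, C4-C7 reaches half of its change at 40% of the stretch of the path in which the bonds change. For the oxygen-carbon bond, O1-C5 reaches half of its change at 58% of that stretch.

Is there any resting place between the two closures? In answer, the path runs in one stage.

That leaves the question of sequence, and the result is that along the path O1-C5 lags behind C4-C7.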